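The bonds to be made in `Cl[c:2]1o[cH:1][cH:9][cH:7]1.Clc1ccccc1[CH:3]=[O:5]>>Clc1ccccc1[C@H:3]1[C@:2]2(Cl)O[C@@H:1]([CH:9]=[CH:7]2)[O:5]1` are C2-C3 and C1-O5, and no bond is drawn as breaking outright. C2 is the ring carbon that carries chlorine, C1 is the other carbon bonded to the ring oxygen, and C3 is the aldehyde carbon on the chlorophenyl ring. Around these centres the drawn structures rearrange: C2-C7 drops to a single bond, C9-C1 drops to a single bond, C3-O5 drops to a single bond and C7-C9 rises to a double bond. The ring oxygen stays bonded to C2 and to C1, and C2 keeps its chlorine.

As drawn, from left to right, this step is a hetero-Diels-Alder reaction of a diene with a heterodienophile.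

At the saddle point the reacting atoms form a ring of six atoms, and the transition state is endo. That saddle point and the minima on both sides were optimised at B3LYP-D3(BJ)/def2-SVP, and each other level in this discussion is a single point on those geometries. Two questions are open. How high is the barrier at the level of the geometry, and what does the reaction energy come to there? How far do both numbers differ at the other levels, with the structures left untouched?

Unless the sentence names something else, read every energy as electronic energy at B3LYP-D3(BJ)/def2-SVP in the gas phase and every barrier as measured from the separated molecules. The calculation gives a barrier of 22.6 kcal/mol above the separated molecules, in electronic energy at B3LYP-D3(BJ)/def2-SVP in the gas phase. Beside it stands a reaction energy that comes to 6.3 kcal/mol between the separate, relaxed molecules of the two sides, in electronic energy at B3LYP-D3(BJ)/def2-SVP in the gas phase.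

The first single point to consider uses B3LYP/6-31G(d). It yields a barrier of 31.2 kcal/mol above the separated molecules, in electronic energy at B3LYP/6-31G(d)//B3LYP-D3(BJ)/def2-SVP in the gas phase. Paired with that barrier is a reaction energy that comes to 14.1 kcal/mol between the separate, relaxed molecules of the two sides, in electronic energy at B3LYP/6-31G(d)//B3LYP-D3(BJ)/def2-SVP in the gas phase. Going from B3LYP-D3(BJ)/def2-SVP to B3LYP/6-31G(d)//B3LYP-D3(BJ)/def2-SVP, in electronic energy in the gas phase, raises the barrier, counted from the separated molecules, by 8.6 kcal/mol.

Three single points then pair one functional with three basis sets: ωB97X-D/def2-SVP, ωB97X-D/6-311+G(d,p) and ωB97X-D/def2-TZVP. The first of them yields a barrier of 24.3 kcal/mol above the separated molecules, in electronic energy at ωB97X-D/def2-SVP//B3LYP-D3(BJ)/def2-SVP in the gas phase. Its companion is a reaction energy that comes to 2.5 kcal/mol between the separate, relaxed molecules of the two sides, in electronic energy at ωB97X-D/def2-SVP//B3LYP-D3(BJ)/def2-SVP in the gas phase. Going from B3LYP-D3(BJ)/def2-SVP to ωB97X-D/def2-SVP//B3LYP-D3(BJ)/def2-SVP, in electronic energy in the gas phase, raises the barrier, counted from the separated molecules, by 1.7 kcal/mol. The second of them yields a barrier of 25.3 kcal/mol above the separated molecules, in electronic energy at ωB97X-D/6-311+G(d,p)//B3LYP-D3(BJ)/def2-SVP in the gas phase. Its companion is a reaction energy that comes to 3.7 kcal/mol between the separate, relaxed molecules of the two sides, in electronic energy at ωB97X-D/6-311+G(d,p)//B3LYP-D3(BJ)/def2-SVP in the gas phase. Going from B3LYP-D3(BJ)/def2-SVP to ωB97X-D/6-311+G(d,p)//B3LYP-D3(BJ)/def2-SVP, in electronic energy in the gas phase, raises the barrier, counted from the separated molecules, by 2.7 kcal/mol. The third yields a barrier of 27.8 kcal/mol above the separated molecules, in electronic energy at ωB97X-D/def2-TZVP//B3LYP-D3(BJ)/def2-SVP in the gas phase. Its companion is a reaction energy that comes to 6.3 kcal/mol between the separate, relaxed molecules of the two sides, in electronic energy at ωB97X-D/def2-TZVP//B3LYP-D3(BJ)/def2-SVP in the gas phase. Going from B3LYP-D3(BJ)/def2-SVP to ωB97X-D/def2-TZVP//B3LYP-D3(BJ)/def2-SVP, in electronic energy in the gas phase, raises the barrier, counted from the separated molecules, by 5.2 kcal/mol.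

One level remains, ωB97M-V/def2-TZVP. There the calculation arrives at a barrier of 23.6 kcal/mol above the separated molecules, in electronic energy at ωB97M-V/def2-TZVP//B3LYP-D3(BJ)/def2-SVP in the gas phase. That single point also yields a reaction energy that comes to 1.0 kcal/mol between the separate, relaxed molecules of the two sides, in electronic energy at ωB97M-V/def2-TZVP//B3LYP-D3(BJ)/def2-SVP in the gas phase.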